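A: On seeing the structures, the forecaster thought that this step would be costly. The reactant is `[cH:5]1[n:8][n:3][cH:6][o:9]1`, a planar five-membered ring of two carbons, two nitrogens and one oxygen. The product is `O=CN1C=N1`, a three-membered ring of two nitrogens and one carbon, with a formyl group on one nitrogen.

B: Which bonds have to change?

A: As drawn, O9-C6 breaks and N8-C6 forms. C6 keeps its link to N3, so it ends up joined to both nitrogens. C5 stays on N8 and carries O9 away as the carbonyl oxygen. The reacting atoms make a ring of four at the saddle point.

B: How did the forecaster get from there to a barrier?

A: The forecaster reasoned that the reactant would give up the delocalization of its planar ring. It reasoned that the small product ring would have an unfavourable electron count, and that N8 would have to pyramidalize within it. The forecaster argued that no substituent could steady the positive character expected at C6 while the carbon-oxygen bond stretches. The carbonyl was expected to pay back only a part, since the forecaster thought that it would appear after the carbon-oxygen bond had gone. From all this the forecaster expected a costly climb to a product lying high above the reactant.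

B: And the look of the transition state?

A: The forecaster inferred that a step so costly should have a saddle point like the product. It expected the new bond to N8 to be fairly short already, and it expected the bond to O9 to be well extended.

B: Then the geometry. What does the calculation give?

A: The saddle point shows lengths of 2.01 Å for N8-C6 and 2.39 Å for O9-C6 at the transition state. For reference, the path starts with O9-C6 at 1.35 Å at the reactant end of the path and finishes with N8-C6 at 1.41 Å at the product end of the path.

B: How far along is each bond in electronic terms?

A: A convention is needed here: bond orders are Wiberg bond orders in the IAO basis and charges are IAO charges, at B3LYP-D3(BJ)/def2-SVP. The calculation gives an N8-C6 bond order of 0.39 at the transition state and an O9-C6 bond order of 0.12. In terms of progress, N8-C6 stands at 37% of its change in bond order, and O9-C6 stands at 92% of its change in bond order. As for the sequence, along the path N8-C6 lags behind O9-C6, and along the path the bonds change in one stage.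

B: Does charge collect anywhere?

A: On the oxygen the calculation finds O9 with a charge of -0.25 e at the reactant end of the path, against O9 with a charge of -0.48 e at the transition state. The carbon goes from C6 with a charge of 0.14 e at the reactant end of the path to C6 with a charge of 0.16 e at the transition state.

B: Now the energies. Counted how?

A: The convention is this: barriers are counted from the minimum at the reactant end of the path; unless something else is named they are given in electronic energy, in the gas phase, at M06-2X/def2-TZVP//B3LYP-D3(BJ)/def2-SVP. According to the calculation, on this one geometry the barrier in electronic energy above the minimum at the reactant end of the path in the gas phase comes to 82.3 kcal/mol at B3LYP-D3(BJ)/def2-SVP, 81.4 kcal/mol at ωB97M-V/def2-TZVP and 83.7 kcal/mol at M06-2X/def2-TZVP. The calculation also gives a reaction energy of 57.0 kcal/mol in electronic energy between the minima at the two ends of the path at M06-2X/def2-TZVP//B3LYP-D3(BJ)/def2-SVP in the gas phase.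

B: So, guess by guess. What of the height?

A: On the height, the blind forecast of 75.0 kcal/mol for the barrier in electronic energy above the minimum at the reactant end of the path at M06-2X/def2-TZVP//B3LYP-D3(BJ)/def2-SVP in the gas phase came out 8.7 kcal/mol too low.

B: The position of the saddle point?

A: On that point, the blind forecast that the transition state would be late holds: the saddle point is late.

B: And the two distances?

A: For the forming bond, the blind forecast of 1.75 Å for N8-C6 at the transition state came out 0.26 Å too short. For the breaking bond, the forecast of 1.95 Å for O9-C6 came out 0.44 Å too short.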